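`COC(=O)[N-:7][N+:1](C)=[CH2:8].CO[C:9]#[CH:5]>>COC(=O)[N:7]1[N:1](C)[CH2:8][CH:5]=[C:9]1OC`

`COC(=O)[N-:7][N+:1](C)=[CH2:8].C[C:9]#[CH:5]>>COC(=O)[N:7]1[N:1](C)[CH2:8][CH:5]=[C:9]1C`

Taken from left to right as drawn, each of the two reactions is a 1,3-dipolar cycloaddition of an azomethine imine to an alkyne.

The methoxy member and the methyl member have one and the same molecule on the left-hand side, `[CH2:8]=[N+:1](C)[N-:7]C(=O)OC`. Its reacting part is a chain of three atoms: the methylene carbon C8, doubly bonded to N1, and N7, singly bonded to N1. N1 bears a methyl group and a formal positive charge; N7 bears a methoxycarbonyl group and a formal negative charge. The second molecule on each left-hand side holds the triple bond C5-C9, with a hydrogen on C5. Each right-hand side is a single molecule with a five-membered ring of two nitrogens and three carbons. In both members, two bonds form, C8-C5 and N7-C9, and these close the ring. C8-N1 drops to a single bond, C5-C9 drops to a double bond, and the formal charges on N1 and N7 are gone. The one group that is changed stands on C9: a methoxy group, attached through its oxygen, in the methoxy member, and a methyl group in the methyl member. On the left-hand side, this group sits on an end of the triple bond. On the right-hand side, it sits on the same atom, a ring atom that now carries the new bond to N7.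

Only the level changes; the reaction energies stay electronic and in the gas phase; which member has the lower, that is the more negative, reaction energy is said only for differences above 1.0 kcal/mol; either member's reaction energy is a difference between the separate, relaxed molecules of the two sides: right-hand side less left-hand side; the structures of reactants and products were optimised once, at B3LYP-D3(BJ)/def2-SVP, and both levels use them.

At B3LYP-D3(BJ)/def2-SVP the reaction energy of the methoxy member is -69.9 kcal/mol and that of the methyl member -67.7 kcal/mol: a difference of 2.2 kcal/mol, and the methoxy member lies lower.

The methoxy member's reaction energy at B3LYP-D3(BJ)/def2-TZVP amounts to -61.5 kcal/mol, the methyl member's to -58.6 kcal/mol; the difference comes to 2.9 kcal/mol, and the lower value belongs to the methoxy member.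

The difference, the methyl member's reaction energy less the methoxy member's, is itself a reaction energy: that of a formal exchange, the methyl member's reaction run forwards and the methoxy member's run backwards.

The methoxy member's reaction energy shifts by +8.4 kcal/mol between B3LYP-D3(BJ)/def2-SVP and B3LYP-D3(BJ)/def2-TZVP; the methyl member's shifts by +9.1 kcal/mol; with its sign, the difference is +2.2 kcal/mol before and +2.9 kcal/mol after the change, 0.7 kcal/mol apart.

For 263 counted pairs from 257 reactions of the class, the median shift of a reaction energy is 9.1 kcal/mol in size, the median change of a difference 0.4 kcal/mol; eight in ten differences change by 0.8 kcal/mol or less; 197 pairs can be ranked at B3LYP-D3(BJ)/def2-SVP, and at B3LYP-D3(BJ)/def2-TZVP the ranking is unchanged in 189, reversed in none and lost, as too close, in 8; this pair is one of the pairs counted for the class.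

If a pair is a new one of this class, take the difference as it stands at B3LYP-D3(BJ)/def2-SVP and use that value at B3LYP-D3(BJ)/def2-TZVP: eight pairs out of ten stay within 0.8 kcal/mol; of the 197 ranked pairs the ranking survives in 189; single reaction energies are shifted at least twice as much, 9.1 kcal/mol against 0.4 kcal/mol in the median; whether either level is right in itself, these counts do not say.

Held against that rule, this pair's difference changes by 0.7 kcal/mol, within the rule's 0.8 kcal/mol; at B3LYP-D3(BJ)/def2-SVP as at B3LYP-D3(BJ)/def2-TZVP, the lower reaction energy belongs to the methoxy member.

How often such an estimate holds was counted on some computed cases of the class; for further cases it may hold less often.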